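A: Start with the drawn structures. The hydrogen member is `C/[C:7](O)=[N:2]\[CH:5]=[CH:9]\C`, the amino member `C/[C:9](N)=[CH:5]/[N:2]=[C:7](\C)O`. In both, C7 carries a methyl and a hydroxyl group and is double-bonded to N2. N2 is joined to C5, and C5 is double-bonded to C9, which carries a methyl group.

B: And the change?

A: It sits on C9 itself, an atom that receives a bond. C9 holds a hydrogen in one member and an amino group in the other. In each case C7-C9 forms and a ring of four atoms closes, as in `C/[C:7](O)=[N:2]\[CH:5]=[CH:9]\C>>C[C:7]1(O)[N:2]=[CH:5][CH:9]1C`.

B: What would one expect from the structures alone?

A: The forecaster reasoned that the amino group feeds the conjugated chain of the open form. It reasoned that ring closure would make C9 tetrahedral and would take the nitrogen lone pair out of conjugation. The amino member should then give up conjugation that the hydrogen member never had. The forecaster expected the hydrogen member to close over the lower barrier, and it expected a moderate margin.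

B: Then the energies. On what footing?

A: For the convention, what follows is electronic energy at ωB97M-V/def2-TZVP on geometries from B3LYP-D3(BJ)/def2-SVP in the gas phase wherever nothing else is named, with each barrier counted from the minimum at the reactant end of the path. On the barriers the calculation gives a clear statement: the barrier in electronic energy above the minimum at the reactant end of the path at ωB97M-V/def2-TZVP//B3LYP-D3(BJ)/def2-SVP in the gas phase of the amino member lies 10.7 kcal/mol above that of the hydrogen member.

B: And the forecaster's choice of member?

A: On the choice of member: the blind forecast that the hydrogen member would have the lower barrier holds: the barrier in electronic energy above the minimum at the reactant end of the path at ωB97M-V/def2-TZVP//B3LYP-D3(BJ)/def2-SVP in the gas phase for the hydrogen member, 40.4 kcal/mol, is lower than that for the amino member, 51.1 kcal/mol. On the size of the margin: the blind forecast of 5.0 kcal/mol for the gap by which the hydrogen member would lie below the other, both barriers taken in electronic energy above the minimum at the reactant end of the path at ωB97M-V/def2-TZVP//B3LYP-D3(BJ)/def2-SVP in the gas phase, came out 5.7 kcal/mol too small.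

B: Where does each step end?

A: According to the calculation, the reaction energy in electronic energy between the minima at the two ends of the path at ωB97M-V/def2-TZVP//B3LYP-D3(BJ)/def2-SVP in the gas phase for the amino member, 18.9 kcal/mol, is higher than that for the hydrogen member, 15.4 kcal/mol. As for the place of the saddle point on the path, the transition state is central in both members.

B: The group stands on C9. What charge sits there at the transition state?

A: A word on definitions: bond orders are Wiberg bond orders in the IAO basis and charges are IAO charges, at B3LYP-D3(BJ)/def2-SVP. The calculation finds that the charge on C9 at the transition state of the amino member, -0.02 e, is more positive than that at the transition state of the hydrogen member, -0.23 e.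

B: And on the other end of the new bond?

A: For C7 the calculation finds that the charge on C7 at the transition state of the hydrogen member, 0.37 e, and that at the transition state of the amino member, 0.38 e, are about the same.

B: That leaves the new bond itself. How long is it at each saddle point?

A: By the calculated geometries, C7-C9 at the transition state of the hydrogen member, 2.08 Å, is shorter than that bond at the transition state of the amino member, 2.16 Å.

B: Does that distance go along with the barrier here?

A: In this pair the lower barrier in electronic energy above the minimum at the reactant end of the path at ωB97M-V/def2-TZVP//B3LYP-D3(BJ)/def2-SVP in the gas phase goes with the shorter C7-C9 distance at the transition state.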